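`C[C:3]1(C)[CH:9]=[CH:5][C:4](c2ccoc2)=[CH:6][S:1]1>>C[C:3](C)=[CH:9]/[CH:5]=[C:4](/c1ccoc1)[CH:6]=[S:1]`

`CC[C:4]1=[CH:6][S:1][C:3](C)(C)[CH:9]=[CH:5]1>>CC/[C:4]([CH:6]=[S:1])=[CH:5]/[CH:9]=[C:3](C)C`

Taken from left to right as drawn, each of the two reactions is a six-electron ring opening of a 2H-thiopyran, in which the bond from sulfur to the saturated ring carbon breaks, to an open-chain thiocarbonyl compound with a cis middle double bond.

One group separates the two reactions: C4 carries a 3-furyl group in the 3-furyl member and an ethyl group in the ethyl member. On the left-hand side of each reaction stands a six-membered ring of one sulfur atom and five carbon atoms. In this ring S1 is bonded to C3 and C6, C3 carries two methyl groups, and the double bonds are C9-C5 and C4-C6. On the right-hand side stands an open chain whose atoms run S1, C6, C4, C5, C9, C3. The same bonds change in both members. S1-C3 breaks, and the right-hand side has no bond between these two atoms. S1-C6, C3-C9 and C5-C4 each rises to a double bond. C9-C5 and C4-C6 each drops to a single bond. C4 is bonded to neither S1 nor C3, the two atoms of the bond that breaks, and it is one end of both C4-C6 and C5-C4. On each side of each reaction the varied group sits directly on C4, an atom whose bonds change.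

Gas phase and electronic energy are common to the four reaction energies; reactants and products keep the structures optimised at B3LYP-D3(BJ)/def2-SVP, at whichever level their energy is computed; a reaction energy is, for both members, the difference between the reactant and the product, each at its lowest located minimum, left-hand side subtracted from right-hand side; lower means more negative or less positive, and a lower member is named only where the two differ by more than 1.0 kcal/mol.

At B3LYP-D3(BJ)/def2-SVP the reaction energy of the 3-furyl member is 12.7 kcal/mol and that of the ethyl member 10.5 kcal/mol, so that the ethyl member lies 2.2 kcal/mol lower.

For the reaction energy at B3LYP-D3(BJ)/def2-TZVP the calculation returns 12.5 kcal/mol for the 3-furyl member and 10.3 kcal/mol for the ethyl member, so that the ethyl member lies 2.2 kcal/mol lower.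

On paper, the ethyl member's reaction forwards and the 3-furyl member's backwards add up to an exchange, whose energy is the ethyl member's reaction energy less the 3-furyl member's.

The shifts from B3LYP-D3(BJ)/def2-SVP to B3LYP-D3(BJ)/def2-TZVP are -0.2 kcal/mol (the 3-furyl member) and -0.2 kcal/mol (the ethyl member); the difference is -2.2 kcal/mol both times: unchanged to the tenth.

From 242 reactions of this class 263 pairs were formed and counted: the median shift of a reaction energy is 0.6 kcal/mol in size, the median change of a difference 0.4 kcal/mol; eight in ten differences change by 0.7 kcal/mol or less; for the 222 pairs that can be ranked at B3LYP-D3(BJ)/def2-SVP, the ranking at B3LYP-D3(BJ)/def2-TZVP is the same in 216, reversed in none and too close to call in 6; this pair was itself counted for the class.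

If a pair is a new one of this class, take the difference at B3LYP-D3(BJ)/def2-TZVP to be its value at B3LYP-D3(BJ)/def2-SVP: within 0.7 kcal/mol of that value eight times out of ten; the lower member stays the lower in 216 of 222 pairs that can be ranked; a difference changes by 0.4 kcal/mol in the median, a reaction energy on its own shifts by 0.6 kcal/mol: more, though not twice as much; the accuracy of either level is not what these counts test.

In this pair the difference is the same to the tenth at both settings, within the rule's 0.7 kcal/mol; and the ethyl member keeps the lower reaction energy from B3LYP-D3(BJ)/def2-SVP to B3LYP-D3(BJ)/def2-TZVP.

How often such an estimate holds was counted on some computed cases of the class; for further cases it may hold less often.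

The reaction energies are better taken from ωB97M-V/def2-TZVP, which on the same geometries gives +19.8 kcal/mol for the 3-furyl member and +17.5 kcal/mol for the ethyl member.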